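`CS[C:9](=[S:6])[O:1][c:7]1ccccc1-c1ccc(Br)cc1>>CS[C:9]([S:6][c:7]1ccccc1-c1ccc(Br)cc1)=[O:1]`

`CS[C:9](=[S:6])[O:1][c:7]1ccccc1C#N>>CS[C:9]([S:6][c:7]1ccccc1C#N)=[O:1]`

Each of the two reactions drawn here, read from left to right, is a 1,3 shift of an aryl group from oxygen to sulfur in O-aryl thiono compounds.

Common to both reactions is the reacting core. In each reactant a benzene ring is joined through its carbon C7 to the oxygen O1. O1 is bonded to the central carbon C9, which carries the doubly bonded sulfur S6 and a methylsulfanyl group. That methylsulfanyl group stays on C9 in both reactions.

In the 4-bromophenyl member and the cyano member alike, C7-S6 is the bond that forms and C7-O1 is the bond that breaks. In the drawn structures, O1-C9 rises to a double bond and C9-S6 drops to a single bond.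

The one change lies on the ring carbon next to C7. In the 4-bromophenyl member, this carbon carries a second benzene ring through a single bond, with bromine on the ring carbon opposite that link. In the cyano member, the same carbon carries a carbon triple-bonded to nitrogen. Each group thus stands on a neighbour of an atom that gains one bond and loses another, and on neither of the atoms itself.

In each product, C9 bears O1 as a carbonyl oxygen, together with the methylsulfanyl group and S6. S6 is now bonded to C7 of the ring, and the varied group remains on the neighbouring ring carbon.

No lower barrier is named where the two lie within 1.0 kcal/mol; all barriers here are electronic energies from one level, B3LYP-D3(BJ)/def2-SVP; either member's barrier starts from the reactant at its lowest located minimum; both media use one set of geometries, optimised in the gas phase.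

In the gas phase the barrier is 40.8 kcal/mol for the 4-bromophenyl member and 38.9 kcal/mol for the cyano member; the gap is 1.9 kcal/mol, and the lower barrier is the cyano member's.

The 4-bromophenyl member comes to a barrier of 42.0 kcal/mol in a conductor-like polarizable continuum model of acetonitrile, the cyano member to one of 38.5 kcal/mol, a gap of 3.5 kcal/mol with the cyano member as the lower.

With the change of medium the 4-bromophenyl member's barrier moves by +1.2 kcal/mol and the cyano member's by -0.4 kcal/mol; the gap between the two, counted as the cyano member's barrier less the 4-bromophenyl member's, changes from -1.9 kcal/mol to -3.5 kcal/mol, by 1.6 kcal/mol.

Across 177 counted pairs of 162 reactions in this class, a single barrier moves by a median of 0.3 kcal/mol, the gap of a pair by a median of 0.2 kcal/mol, signs left aside; eight of ten gaps stay within 0.6 kcal/mol; 48 of the pairs have a gap that is called in the gas phase: in the conductor-like model of acetonitrile the order is kept in 37 of these, turned round in none and too close to call in 11; this pair is one of those counted.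

When a further pair of the class is taken up, the gap in the conductor-like model of acetonitrile is estimated as the gap in the gas phase, plus or minus 0.6 kcal/mol in eight cases of ten; against a gap's 0.2 kcal/mol, a barrier's own median move is 0.3 kcal/mol: more, but not twice as much; how true the continuum model is lies outside these numbers.

With 1.6 kcal/mol, the move of this pair's gap lies beyond the allowance of 0.6 kcal/mol; the cyano member has the lower barrier in the gas phase and in the conductor-like model of acetonitrile alike: the order holds.

How often such an estimate holds was counted on some computed cases of the class; for further cases it may hold less often.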